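The forecaster could see the drawn structures, the bonds that change, and the setting of the calculation; it could see no length, no bond order and no energy. The reactant is `[H]/N=[C:2](\[C:7]#N)[C:1](=O)[N:4](C)C`. In it C2 bears an imine nitrogen, the cyano carbon C7 and the carbonyl carbon C1, and C1 in turn bears the dimethylamino nitrogen N4. The products are `C[N:4](C)[C:7]#N` and `N=[C:2]=[C:1]=O`. Set side by side, the drawings show that N4-C7 forms, that C2-C7 breaks and that N4-C1 breaks. The cyano group, bonded to C2 in the reactant, is bonded to N4 in the product. The reacting atoms C1, C2, C7 and N4 form a ring of four atoms at the transition state.

The forecaster reasoned that such a small ring would be costly to reach. It expected that the lone pair on N4 would have to twist out of conjugation with the carbonyl group in order to reach C7. It also expected that the cyano carbon would have to bend away from linearity while bridged between C2 and N4. From these demands the forecaster concluded that the barrier should be high. The forecaster judged one product to be a high-energy cumulene, and it assumed that the stabilisation of the amide would be given up. The forecaster inferred that the transition state should therefore be product-like, with both breaking bonds stretched. For N4-C1 the forecaster argued that developing ketene character at C1 would help the nitrogen to depart, so it expected a long distance there. For C2-C7 the forecaster pictured the migrating carbon as bridged between its old and its new partner, so it expected a stretch smaller than that of the amide bond.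

Bond orders (Wiberg, IAO basis) and IAO charges are ours, at B3LYP-D3(BJ)/def2-SVP on the geometries of the RGD1 data set. The saddle point and the energies are that set's own: electronic energies at B3LYP-D3/TZVP in the gas phase, each side as the set optimised it, each molecule on its own. The set assigned the saddle point to this reaction with a trained classifier, and it reports no path followed from it at a DFT level.

The geometry of the four-atom ring comes before the energies. For the new bond, the optimised saddle point has N4-C7 at 1.44 Å at the transition state, and the bond-order analysis shows N4-C7 with a bond order of 0.92. The bond between the cyano carbon and its old partner is the next to ask about. The calculation finds C2-C7 at 2.04 Å. On this distance, the forecast of 1.85 Å for C2-C7 was 0.19 Å too short. The amide bond is the other bond that breaks. At the same saddle point the structure shows N4-C1 at 1.74 Å. The forecast of 2.10 Å for N4-C1 was 0.36 Å too long. The bond orders of the two breaking bonds can be set beside each other: the bond order of C2-C7 at the transition state, 0.32, is smaller than that of N4-C1, 0.57. The link between the two carbons of the cumulene fragment appears as C1-C2 with a bond order of 1.25 at the transition state.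

How far has each bond come in terms of its own change between reactant and product? For the forming bond, N4-C7 has made 76% of its change in bond order. For the two breaking bonds, C2-C7 has made 70% of its change in bond order, and N4-C1 has made 53% of its change in bond order. Of the two bonds at the nitrogen, at the transition state, N4-C7 is further along than N4-C1. Over the set, on average the three forming and breaking bonds stand at 66% of their change in bond order at the transition state, and the analysis assigns a synchronicity of 0.90 at the transition state. As to the position of the saddle point between the two sides, the blind forecast that the transition state would be late holds: the transition state is late.

The energies remain. For the fragmentation into two molecules the data set has a reaction energy that comes to 62.4 kcal/mol. The back reaction meets an 18.1 kcal/mol reverse barrier above the separate products. In the forward direction the saddle point represents an 80.5 kcal/mol barrier above the reactant. With regard to that height, the blind forecast of 80.0 kcal/mol for the barrier was 0.5 kcal/mol too low, which counts as a hit.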